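`C[CH2:5][OH:1].C[C@@H](c1ccccc1Cl)[CH:3]=[O:6]`

On one side, C5 bears a methyl group, the hydroxyl oxygen O1 and the hydrogen H5, and O1 bears H1. On the other, C3 is an aldehyde carbon doubly bonded to O6, and the carbon next to it carries a methyl group and an ortho-chlorophenyl ring. The reaction as drawn is `C[CH2:5][OH:1].C[C@@H](c1ccccc1Cl)[CH:3]=[O:6]>>C[CH:5]=[O:1].C[C@@H](c1ccccc1Cl)[CH2:3][OH:6]`. The bonds H5-C5 and O1-H1 break, while H5-C3 and H1-O6 form. C5-O1 rises to a double bond and C3-O6 drops to a single bond, so the first molecule ends as an aldehyde and the second as a primary alcohol. The step drawn here, read from left to right, is an uncatalysed transfer of two hydrogens from an alcohol to a carbonyl group.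

The forecaster reasoned that this transfer would be costly with no metal or acid to assist it. The forecaster pictured H5 crossing a long distance between two carbons as H1 shuttled between the two oxygens. The forecaster judged that the methyl group on C5 and the inductive pull of the aryl-bearing carbon next to C3 would each help only slightly. On the reaction energy, one primary alcohol and one aldehyde would merely be exchanged for another pair, so the forecaster expected a near balance. The forecaster reasoned that alkyl and aryl groups next to a carbonyl would stabilise it slightly more than the matching alcohol. Reducing the branched aldehyde at the expense of the other alcohol should therefore be slightly uphill, and the chlorinated ring should pull weakly against that.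

What follows is electronic energy at ωB97M-V/def2-TZVP on geometries from B3LYP-D3(BJ)/def2-SVP in the gas phase, with each barrier counted from the separated molecules, wherever nothing else is named. The calculation arrives at a 27.3 kcal/mol barrier in electronic energy above the separated molecules at ωB97M-V/def2-TZVP//B3LYP-D3(BJ)/def2-SVP in the gas phase. The blind forecast of 40.0 kcal/mol for the barrier in electronic energy above the separated molecules at ωB97M-V/def2-TZVP//B3LYP-D3(BJ)/def2-SVP in the gas phase proved 12.7 kcal/mol too high.

Zero-point energy comes first, with a 24.7 kcal/mol barrier in electronic energy with zero-point energy above the separated molecules at ωB97M-V/def2-TZVP//B3LYP-D3(BJ)/def2-SVP in the gas phase. Enthalpy next gives a 23.9 kcal/mol barrier in enthalpy above the separated molecules at ωB97M-V/def2-TZVP//B3LYP-D3(BJ)/def2-SVP in the gas phase. Free energy then brings a 36.9 kcal/mol barrier in free energy (harmonic, 1 atm) above the separated molecules at ωB97M-V/def2-TZVP//B3LYP-D3(BJ)/def2-SVP in the gas phase. A separate treatment of the low modes yields a 37.8 kcal/mol barrier in free energy (low modes after Grimme, 1 atm) above the separated molecules at ωB97M-V/def2-TZVP//B3LYP-D3(BJ)/def2-SVP in the gas phase. The standard state of a free energy for dissolved species is the fixed reference concentration at which each species is taken to stand. That change of reference alone yields a 35.1 kcal/mol barrier in free energy (harmonic, 1 M) above the separated molecules at ωB97M-V/def2-TZVP//B3LYP-D3(BJ)/def2-SVP in the gas phase. With the low modes treated as well, the figure is a 35.9 kcal/mol barrier in free energy (low modes after Grimme, 1 M) above the separated molecules at ωB97M-V/def2-TZVP//B3LYP-D3(BJ)/def2-SVP in the gas phase.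

The level of theory is the next thing to vary. With the saddle point and the minima on both sides kept as optimised at B3LYP-D3(BJ)/def2-SVP, the barrier in electronic energy above the separated molecules in the gas phase comes to 18.5 kcal/mol at B3LYP-D3(BJ)/def2-SVP, 26.5 kcal/mol at M06-2X/def2-TZVP, 20.0 kcal/mol at PBE0-D3(BJ)/def2-TZVP and 27.3 kcal/mol at ωB97M-V/def2-TZVP. From B3LYP-D3(BJ)/def2-SVP to M06-2X/def2-TZVP//B3LYP-D3(BJ)/def2-SVP the barrier, counted from the separated molecules, rises by 8.0 kcal/mol; both barriers are in electronic energy in the gas phase. From B3LYP-D3(BJ)/def2-SVP to PBE0-D3(BJ)/def2-TZVP//B3LYP-D3(BJ)/def2-SVP the barrier, counted from the separated molecules, rises by 1.5 kcal/mol; both barriers are in electronic energy in the gas phase.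

The path ends with a reaction energy of -4.1 kcal/mol in electronic energy between the minima at the two ends of the path at ωB97M-V/def2-TZVP//B3LYP-D3(BJ)/def2-SVP in the gas phase. Its counterpart is a reaction energy of -4.3 kcal/mol in electronic energy between the minima at the two ends of the path at B3LYP-D3(BJ)/def2-SVP in the gas phase. The two sides show a reaction energy of -0.2 kcal/mol in electronic energy between the separate, relaxed molecules of the two sides at ωB97M-V/def2-TZVP//B3LYP-D3(BJ)/def2-SVP in the gas phase. The blind forecast of 1.0 kcal/mol for the reaction energy in electronic energy between the separate, relaxed molecules of the two sides at ωB97M-V/def2-TZVP//B3LYP-D3(BJ)/def2-SVP in the gas phase proved 1.2 kcal/mol too high, which counts as a hit.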